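`C[C:6](C)=[CH:10][N+](=O)[O-].Clc1ccc([C:2](=[O:3])[O:4][OH:5])cc1>>C[C:6]1(C)[C@H:10]([N+](=O)[O-])[O:5]1.Clc1ccc([C:2]([OH:3])=[O:4])cc1`

`C[C:6](C)=[CH:10]Br.Clc1ccc([C:2](=[O:3])[O:4][OH:5])cc1>>C[C:6]1(C)[C@H:10](Br)[O:5]1.Clc1ccc([C:2]([OH:3])=[O:4])cc1`

The two reactions drawn here belong to one class: read from left to right, each is an epoxidation of an alkene by a peracid (the Prilezhaev reaction).

The single change between the two structures is the group on C10: a nitro group in the nitro member, a bromine atom in the bromo member. The rest of the drawing is shared. In each member the alkene has its double bond between C6 and C10, with two methyl groups on C6 and one hydrogen on C10 beside the varied group. The partner is the same peracid in both: a benzene ring with a chlorine atom opposite C2, and on C2 a carbonyl oxygen, O3, and a second oxygen, O4, which is bonded to O5, which carries H5.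

Three bonds form: C6-O5 and C10-O5 attach O5 to both alkene carbons, and H5-O3 puts the hydrogen on the carbonyl oxygen. Two bonds break: O5-O4 and O5-H5. C6-C10 drops to a single bond, C2-O3 drops to a single bond, and O4-C2 rises to a double bond. The varied group sits directly on C10, an atom that gains a bond to O5, and its own bond to C10 stays intact.

One product is an epoxide, a three-membered ring of two carbons and one oxygen, with two methyl groups on one ring carbon and the nitro group or the bromine atom on the other. The second product, common to both members, is para-chlorobenzoic acid, with the former H5 now on O3 and O4 as its carbonyl oxygen.

Both members' barriers are counted from the separated molecules; all barriers here come from one level, B3LYP-D3(BJ)/def2-SVP, in the gas phase; a gap is called only where it is larger than 1.0 kcal/mol; no structure is optimised anew for the other kind of energy: geometries and harmonic frequencies are those of B3LYP-D3(BJ)/def2-SVP; the free energies are for 298.15 K, each molecule taken as an ideal gas at 1 atm; from two separated molecules a barrier in free energy also counts the free motion that is lost when the two move as one at the saddle point, which the electronic energy leaves out.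

In electronic energy the calculation gives 14.7 kcal/mol for the nitro member and 11.4 kcal/mol for the bromo member; the gap is 3.3 kcal/mol, and the lower barrier is the bromo member's.

In free energy one finds a barrier of 25.6 kcal/mol for the nitro member and of 22.7 kcal/mol for the bromo member; between the two lies a gap of 2.9 kcal/mol, the bromo member being the lower.

With the change of the kind of energy the nitro member's barrier moves by +10.9 kcal/mol and the bromo member's by +11.3 kcal/mol; the gap between the two, counted as the bromo member's barrier less the nitro member's, changes from -3.3 kcal/mol to -2.9 kcal/mol, by 0.4 kcal/mol.

Across 551 counted pairs of 404 reactions in this class, the same change of the kind of energy moves a barrier by 10.9 kcal/mol in the median and a pair's gap by 0.3 kcal/mol, sizes without sign; eight of ten gaps move by 0.8 kcal/mol or less; the order that is called in electronic energy, in 390 pairs, stands in free energy in 361, is turned round in none and is too close to call in 29; the count holds this pair too.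

As for a further pair of this class, the gap in electronic energy carries over to free energy as it is, within 0.8 kcal/mol in eight cases of ten; against a gap's 0.3 kcal/mol, a barrier's own median move is 10.9 kcal/mol: twice as much or more; these numbers are on the change of the kind of energy alone, not on how true the harmonic treatment is.

Here the gap moves by 0.4 kcal/mol and so lies within the 0.8 kcal/mol that eight of ten keep; the order of the two holds, with the bromo member the lower in electronic energy as in free energy.

How often such an estimate holds was counted on some computed cases of the class; for further cases it may hold less often.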